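The question is what separates the two rival shapes, boat and chair, in the rearrangement of `C=C(OC)OCC(=C)c1cccc(C#N)c1` into `C=C(CCC(=O)OC)c1cccc(C#N)c1`: how high is each barrier, and in what do the two transition states differ?

The answer starts from the drawing with labels, `CO[C:7](=[CH2:8])[O:4][CH2:6][C:9](c1cccc(C#N)c1)=[CH2:5]>>CO[C:7]([CH2:8][CH2:5][C:9](c1cccc(C#N)c1)=[CH2:6])=[O:4]`. C7 carries a methoxy group and O4, and it is joined by a double bond to C8, a methylene end. O4 leads on to C6, a methylene group attached to C9. C9 carries a phenyl ring with a cyano group in the meta position, and it is joined by a double bond to C5, the second methylene end. Neither C8 nor C5 bears a substituent. The two groups that stand out, the methoxy group and the aryl ring, therefore sit on the inner carbons C7 and C9.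

Comparing the two sides of the drawing gives the changes in bonding. C8-C5 forms and O4-C6 breaks. C7-O4 rises to a double bond, and C6-C9 rises to a double bond. C8-C7 drops to a single bond, and C9-C5 drops to a single bond. C7 ends up in the ester group, and C6 becomes the new methylene end on C9. The two paths share all of these bonds and go by two names. The six atoms C8, C7, O4, C6, C9 and C5 form a ring at the saddle point, and they lie roughly as in the boat form of cyclohexane on one path and as in its chair form on the other.

The forecaster reasoned that the two shapes would differ mainly through the eclipsing built into the boat. It thought that the methoxy group on C7 and the aryl group on C9 would also come closer in the boat. The forecaster thought that unsubstituted ring ends would spare the boat a heavy penalty. It judged that the aryl ring would act alike on both transition states. The forecaster expected that the chair path would have the lower barrier, and it guessed a figure for the gap.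

Barriers are counted from the reactant at its lowest located minimum; unless something else is named they are given in electronic energy, in the gas phase, at ωB97M-V/def2-TZVP//B3LYP-D3(BJ)/def2-SVP. Concerning the two barriers, the blind forecast that the chair path would have the lower barrier holds: the barrier in electronic energy above the reactant at its lowest located minimum at ωB97M-V/def2-TZVP//B3LYP-D3(BJ)/def2-SVP in the gas phase on the boat path, 26.0 kcal/mol, is higher than that on the chair path, 22.7 kcal/mol. The blind forecast of 3.5 kcal/mol for the gap by which the chair path would lie below the other, both barriers taken in electronic energy above the reactant at its lowest located minimum at ωB97M-V/def2-TZVP//B3LYP-D3(BJ)/def2-SVP in the gas phase, came out 0.2 kcal/mol too large, which counts as a hit.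

The next task is to follow the bonds to each saddle point. Bond orders are Wiberg bond orders in the IAO basis, at B3LYP-D3(BJ)/def2-SVP. The optimised saddle points have C8-C5 at 2.46 Å and O4-C6 at 1.82 Å at the boat transition state and C8-C5 at 2.38 Å and O4-C6 at 1.81 Å at the chair transition state. On the question of progress along the boat path, at the boat transition state, O4-C6 is further along than C8-C5. For the position of the saddle points on their paths, the transition state is early in both paths. Set side by side, the two paths are about the same in the O4-C6 distance, the share of its change in bond order that C8-C5 has made and the share of its change in bond order that O4-C6 has made, all at the transition state. The contrast lies in the forming bond: C8-C5 at the chair transition state, 2.38 Å, is shorter than that bond at the boat transition state, 2.46 Å.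

Both paths end in the same molecule, and for that end point the reaction energy in electronic energy between the separate, relaxed molecules of the two sides at ωB97M-V/def2-TZVP//B3LYP-D3(BJ)/def2-SVP in the gas phase on the boat path, -37.0 kcal/mol, and that on the chair path, -37.0 kcal/mol, are about the same.

Now the verdict on the two paths. The barrier in electronic energy above the reactant at its lowest located minimum at ωB97M-V/def2-TZVP//B3LYP-D3(BJ)/def2-SVP in the gas phase of the chair path lies 3.3 kcal/mol below that of the boat path. In the calculation, the chair path is favoured over the boat path, of the paths computed. For comparison, the barrier in electronic energy above the reactant at its lowest located minimum at B3LYP-D3(BJ)/def2-SVP in the gas phase on the boat path, 21.0 kcal/mol, is higher than that on the chair path, 18.7 kcal/mol.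

Does the barrier go along with the C8-C5 distance at the transition state here?

In this pair the lower barrier in electronic energy above the reactant at its lowest located minimum at ωB97M-V/def2-TZVP//B3LYP-D3(BJ)/def2-SVP in the gas phase goes with the shorter C8-C5 distance at the transition state.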